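`[Pd:3]<-1([c:1]2c(sc(C(=O)O)c2OCC(=O)O)-c2cccc(O)c2)(<-[C:2]2N(C=CN2c2c(C)cccc2C)c2c(C)cccc2C)(<-[CH:4](C(OC)=O)=[CH2:5]1)[Br:6]>>[Pd:3]1(<-[C:2]2N(c3c(C)cccc3C)C=CN2c2c(C)cccc2C)([Br:6])<-[c:1]2([CH2:5][C@H:4]1C(OC)=O)c(OCC(=O)O)c(sc2-c1cccc(O)c1)C(O)=O`

Start at the hydroxyphenyl ring at the far end of the drawing. It is bonded to a thiophene that also carries a carboxylic acid and, through an ether oxygen, an acetic acid arm. Thiophene carbon C1 is bonded to the metal, Pd3. At the start Pd3 carries a dixylyl imidazolylidene carbene and bromide. Methyl acrylate completes the set, held side-on through C4 and C5, with the ester on C4. The step is the shift of an aryl carbon from palladium to a bound alkene. In the drawing C1-C5 forms while Pd3-C5 breaks and Pd3-C1 loosens. Energies and coordinates were taken from a neural network potential named OrbMol v2. C1 stays on Pd3 at the end in a looser hold, drawn as an arrow. At the start C1 stands across Pd3 from Br6, at the end C4 from C2, and no rearranged form was computed. The alkene starts in the plane of the other ligands, so no turn from an upright form is in the barrier.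

The forecaster was given the drawing, the kind of step, the method and a note on the starting form, but no number. The forecaster pictured a square-planar metal with C1 opposite Br6 and the carbene opposite the alkene, and it judged that the turn which often costs energy had already been paid for, leaving a modest climb. It took the electron-poor acrylate, fed by the strong donor across the metal, as a good acceptor for the moving aryl group, with C5 the open end for C1 to attack and the metal ending on C4, where the ester stabilised the new metal-carbon bond. It then weighed crowding between the substituted thienyl carbon and the dixylyl carbene, eased on migration, against a neutral bromide complex being less electrophilic than a cationic one, and these pushed the barrier in opposite directions. For the product it saw an alkene bond and a metal-aryl bond traded for a carbon-carbon bond and a metal-alkyl bond, with side-on contact from C1 at the vacant site adding stability, and it looked for a clearly downhill step. At the saddle point it pictured a tight ring of atoms, with the aryl carbon keeping contact with the metal as it migrated.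

C1-C5 is 2.66 Å in the reactant form, 1.95 Å in the transition state and 1.51 Å in the product form. The guess for C1-C5 at the transition state, 2.05 Å, was 0.10 Å too long. Pd3-C1 is 2.03 Å in the reactant form and 2.11 Å at the saddle point. For Pd3-C1 in the transition state the guess stood at 2.10 Å, 0.01 Å too short. At the transition state Pd3-C5 comes to 2.45 Å; it is 2.38 Å in the reactant form and 2.72 Å in the product form. At the transition state Pd3-C4 is 2.14 Å, in the product form 2.07 Å. C4-C5 measures 1.42 Å at the saddle point, against 1.35 Å in the reactant form and 1.52 Å in the product form. Pd3-C2 comes to 2.06 Å at the saddle point, against 2.02 Å in the reactant form and 2.14 Å in the product form. The angle C2-Pd3-Br6 moves from 85° through 87° in the transition state to 88°. OrbMol v2 aims to copy ωB97M-V/def2-TZVPD; a small network trained at that level on like steps corrected the electronic energies. Pd3-Br6 stands at 2.47 Å at the saddle, against 2.52 Å in the reactant form and 2.43 Å in the product form. Barriers count from the starting form, in gas-phase electronic energy. The step takes a climb of 11.2 kcal/mol to the saddle point. A single initial conformer stands behind the barrier. The guess of 14.0 kcal/mol for the barrier turned out 2.8 kcal/mol too high. Counted from the start, the final form is 7.6 kcal/mol lower. For the end minus the start the forecast was -14.0 kcal/mol, 6.4 kcal/mol too low. Just this step of the cycle was calculated.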